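Which bonds have to be made and broken in `C[C:1]1=[CH:2][C@@H:11]2[C:9](=O)[O:10][C@H:4]1[CH:6]=[C:3]2c1ccc([N+](=O)[O-])cc1>>C[c:1]1[cH:2][cH:11][c:3](-c2ccc([N+](=O)[O-])cc2)[cH:6][cH:4]1.O=[C:9]=[O:10]`? Two bonds break, C11-C9 and C4-O10, and no bond forms between atoms that are apart as drawn. Every other change is a change of bond order among atoms already joined.

How are those two bonds placed in the reactant? C11 and C4 are the bridgeheads of a bicyclic lactone, and each carries one hydrogen. C11 is joined to C2, C3 and the carbonyl carbon C9; C4 is joined to C1, C6 and the ring oxygen O10. C9 and O10 make a bridge of two atoms across a six-membered carbon ring, C1, C2, C11, C3, C6 and C4, and that ring holds two double bonds, C2-C1 and C3-C6.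

Where do the substituents stand? C1 carries the methyl group and C3 the nitrophenyl group, and these two atoms stand opposite each other in the ring. C2 and C6 carry one hydrogen each. Both groups stay attached in the product, where they stand para on one benzene ring.

What becomes of the bridge? With C11-C9 and C4-O10 broken, C9 and O10 leave as carbon dioxide. C9 keeps its carbonyl oxygen, and O10-C9 rises to a double bond.

What becomes of the carbon ring? C11-C2, C11-C3, C1-C4 and C4-C6, all single as drawn in the reactant, gain double-bond character. C2-C1 and C3-C6, double as drawn in the reactant, become bonds of the benzene ring as well.

No structure was relaxed in a solvent: each number there rests on single points at the gas-phase geometries and is set against the gas phase; energies are electronic, at B3LYP-D3(BJ)/def2-SVP, the barrier counted from the minimum at the reactant end of the path; 0.5 kcal/mol or less counts as about the same. The calculation finds for this step a barrier of 14.1 kcal/mol in the gas phase.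

In acetonitrile the conductor-like model lowers the barrier by 0.7 kcal/mol and SMD lowers it by 0.4 kcal/mol: the second counts as about the same as in the gas phase.

In toluene the conductor-like model lowers the barrier by 0.3 kcal/mol and SMD lowers it by 0.1 kcal/mol: both count as about the same as in the gas phase.

Acetonitrile and toluene leave the barrier about where the other does, 0.4 kcal/mol apart, both in the conductor-like model.

By charge is meant the IAO charge. The labelled atoms are the six ring carbons C1, C2, C3, C4, C6 and C11 as drawn, with C9 and O10 of the bridge, and at them C11-C9 and C4-O10 break and C11-C2, C11-C3, C1-C4, C4-C6, O10-C9, C2-C1 and C3-C6 change their bond order. The labelled atoms bear about as much charge, whatever its sign, at the transition state as at the reactant end of the path. Of every 100 steps computed alike whose labelled atoms bear about as much charge, signs aside, at the transition state, acetonitrile in the conductor-like model lowers the barrier in 46, leaves it about the same in 36 and raises it in 18: this step is one of the 46 with the lower barrier; in SMD acetonitrile leaves this step's barrier about the same.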